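Problem. For the step `CNC(=O)[NH:8][CH:3]=O>>CNC(=O)[N:8]=[C:3]=O.[H][H]`, how high is the barrier above the reactant, and where does the transition state lie between the two sides? The answer is wanted in the following convention. Bond orders (Wiberg, IAO basis) and IAO charges are ours, at B3LYP-D3(BJ)/def2-SVP on the geometries of the RGD1 data set. The saddle point and the energies are that set's own: electronic energies at B3LYP-D3/TZVP in the gas phase, each side as the set optimised it, each molecule on its own. The set assigned the saddle point to this reaction with a trained classifier, and it reports no path followed from it at a DFT level.

Solution. Read the drawn structures side by side. In the reactant, N8 carries H8, and the formyl carbon C3 carries H3. In the products neither hydrogen is bonded to the chain, and the two hydrogens make up a molecule of their own. So C3-H3 breaks, N8-H8 breaks and H8-H3 forms, while N8-C3 rises to a double bond. The reacting atoms N8, C3, H3 and H8 form a ring of four atoms at the saddle point.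

How high should such a ring lie? The forecaster reasoned that a four-centre loss of dihydrogen would be costly, since the two hydrogens must come within bonding distance while attached to neighbouring atoms, and that overlap in the small ring would be poor. It reasoned that both bonds to hydrogen would be hard to break. The forecaster thought the acyl group on the nitrogen might ease the climb somewhat. For the geometry, the forecaster expected a clearly stretched bond from carbon to hydrogen and a short contact between the two hydrogens, since it thought dihydrogen formation should be advanced in an elimination of this kind.

For this case the calculation gives a 90.3 kcal/mol barrier above the reactant. On the barrier: the blind forecast of 72.0 kcal/mol for the barrier was 18.3 kcal/mol too low. The calculation also gives a reaction energy that comes to 27.7 kcal/mol. For the way back it gives a 62.7 kcal/mol reverse barrier above the separate products.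

The geometry of the four-membered ring comes next, and the calculation gives 0.98 Å for H8-H3 and 1.47 Å for C3-H3 and 1.40 Å for N8-H8 at the transition state. On the new bond: the forecast of 0.98 Å for H8-H3 was exactly right, which counts as a hit. On the bond at carbon: the forecast of 1.48 Å for C3-H3 was 0.01 Å too long, which counts as a hit.

The last question is the position of the saddle point. On the bond orders: the three forming and breaking bonds have made 52% of their change in bond order on average, and the transition state is central.

Answer: a barrier of 90.3 kcal/mol above the reactant at B3LYP-D3/TZVP; a central transition state.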